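Student: Which bonds have to be made and broken in `C[C:1](C)([NH:9][NH:4]O)[CH3:5]>>C[C-:1](C)/[NH+:9]=[N:4]\O.[CH4:5]`, and what barrier does that step have at two levels of calculation?

Tutor: C5-H4 has to be made, and C1-C5 and N4-H4 have to be broken. What changes in this step is this: a carbon-hydrogen bond forms, a carbon-carbon bond breaks, a hydrogen-nitrogen bond breaks and a nitrogen-nitrogen single bond becomes a double bond; the class of this step holds steps that start from one molecule, taken from a public data set and computed anew, that share one pattern of such changes with it. In the steps of one class the same bonds change and the same ones share an atom; the members have at most 10 non-hydrogen atoms.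

The reactant, `C[C:1](C)([CH3:5])[NH:9][NH:4]O`, is a chain of two nitrogen atoms with a tert-butyl group at one end and a hydroxyl group at the other. The central carbon of the tert-butyl group is C1, and it bears three methyl groups and N9. One of those methyl groups is the one whose carbon is C5. N9 bears one hydrogen and is joined to N4, and N4 bears the hydroxyl oxygen and H4. The atoms C1 and N4 are not bonded to each other; N9 stands between them. In the step, C5 leaves C1 and picks up H4 from N4, and that methyl group departs as methane, `C`. The other product, `C[C-:1](C)/[NH+:9]=[N:4]\O`, has a double bond between N9 and N4. C1 now bears two methyl groups and N9, with a formal negative charge on C1. N9 carries a formal positive charge, and N4 now bears the hydroxyl oxygen and N9 alone.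

On geometries from B3LYP-D3(BJ)/def2-SVP throughout: electronic energies in the gas phase, with barriers from the minimum at the reactant end of the path. From B3LYP-D3(BJ)/def2-SVP to ωB97M-V/def2-TZVP this step's barrier goes from 66.6 kcal/mol to 73.9 kcal/mol: by +7.3 kcal/mol. Among the 57 steps of its class computed alike the median move is +7.3 kcal/mol; between +5.9 kcal/mol and +8.8 kcal/mol lie eight of ten: this step lies inside that span. Take the barrier at B3LYP-D3(BJ)/def2-SVP of a next step computed alike and add the median of its class; the barrier at ωB97M-V/def2-TZVP should lie within 1.5 kcal/mol of that: it held in eight of ten or more of these steps. Left as it stands, this step's 66.6 kcal/mol at B3LYP-D3(BJ)/def2-SVP lies 7.3 kcal/mol from its barrier at ωB97M-V/def2-TZVP; once the median is added the distance is 0.0 kcal/mol (the sum: 73.9 kcal/mol): within the allowance. The 57 steps counted include this step.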